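`C[NH:6][NH:2][CH:4](C)[CH2:7]C`

C4 carries a hydrogen and a methyl group, is bonded to N2, and holds the ethyl group whose methylene end is C7. C7 itself carries two hydrogens and a methyl group. N2 carries one hydrogen and links C4 to N6. N6 carries a methyl group and H6, the hydrogen that moves. The reaction as drawn is `C[NH:6][NH:2][CH:4](C)[CH2:7]C>>C/[N:6]=[NH+:2]/[CH-:4]C.C[CH3:7]`. Reading the two sides, C7-H6 forms, while C4-C7 and N6-H6 break. N2-N6 rises to a double bond. One fragment is ethane, built from C7, its methyl group and H6. The other fragment carries a formal positive charge on N2 and a formal negative charge on C4. The reacting atoms C4, N2, N6, H6 and C7 form a ring of five atoms at the transition state.

From these structures the forecaster reasoned that H6 would have to reach a carbon with no orbital ready to accept it. The forecaster judged the energy balance to be unfavorable. It argued that a carbon-carbon bond and a nitrogen-hydrogen bond would be sacrificed for a carbon-hydrogen bond and a nitrogen-nitrogen pi bond. That pi bond would sit in a charge-separated dipole, stabilized only by conjugation through the positive nitrogen. The methyl groups on N6 and C4 should give mild stabilization and should fall short of the intrinsic cost. An endothermic step of this kind should have a late transition state resembling the separated fragments. The barrier should lie above the range of ordinary pericyclic steps.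

For the sequence the forecaster reasoned that C7 could take up the hydrogen only after gaining radical or anionic character. That character would require loosening of C4-C7 first. N6-H6 should stretch afterward as the hydrogen completes its jump. Both changes should pass through a single asynchronous transition state with no intermediate, giving a path in one stage.

Now to the path itself, which needs two conventions. For what comes next, energies are given in electronic energy at B3LYP-D3(BJ)/def2-SVP in the gas phase, unless something else is named, and a barrier is counted from the minimum at the reactant end of the path. Likewise, by bond order is meant the Wiberg bond order in the IAO basis, by charge the IAO charge. Three bonds are the ones to read along the way: the contact of H6 with C7, the link between C4 and C7, and the bond of H6 to N6. A point on the climb gives the first look at all three. At 24% of the stretch of the path in which the bonds change the electronic energy at B3LYP-D3(BJ)/def2-SVP in the gas phase is 45.5 kcal/mol above the minimum at the reactant end of the path, with C7-H6 at 1.92 Å (bond order 0.05), C4-C7 at 2.13 Å (0.76), N6-H6 at 1.03 Å (0.86).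

The next place to look is the saddle point, where the same three bonds are read again. At 63% of that stretch the energy is 67.0 kcal/mol, with C7-H6 at 1.49 Å (bond order 0.39), C4-C7 at 2.47 Å (0.34), N6-H6 at 1.23 Å (0.54). At 63% of that stretch the path is not yet at its end: the energy there lies 41.6 kcal/mol above the minimum at the product end of the path. The step has a reaction energy in electronic energy between the minima at the two ends of the path at B3LYP-D3(BJ)/def2-SVP in the gas phase that comes to 25.4 kcal/mol.

Where does the saddle point sit within the stretch of bond change? The transition state lies at 63% of the stretch of the path in which the bonds change. How high is it? The calculation assigns the step a 67.0 kcal/mol barrier in electronic energy above the minimum at the reactant end of the path at B3LYP-D3(BJ)/def2-SVP in the gas phase. Right beside it stands a 75.0 kcal/mol barrier in electronic energy above the minimum at the reactant end of the path at ωB97M-V/def2-TZVP//B3LYP-D3(BJ)/def2-SVP in the gas phase. The blind forecast of 60.0 kcal/mol for the barrier in electronic energy above the minimum at the reactant end of the path at B3LYP-D3(BJ)/def2-SVP in the gas phase came out 7.0 kcal/mol too low. As for the position of the saddle point, the blind forecast that the transition state would be late does not hold: judged by how far the bond changes have come, the transition state is central.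

How do the three bonds stand against one another? Each can be placed by the point at which it reaches the middle of its change. C4-C7 reaches half of its change at 55% of the stretch of the path in which the bonds change. N6-H6 reaches half of its change at 65% of that stretch. C7-H6 reaches half of its change at 66% of that stretch. The saddle point itself offers a second comparison. C4-C7 is further along than C7-H6 at the transition state. At the transition state, N6-H6 is less advanced than C4-C7. N6-H6 and C7-H6 are about equally far along at the transition state. Now the sequence. The blind forecast that C4-C7 would change before N6-H6 along the path has the numbers leaning in its favor: they put C4-C7 ahead, though not by enough on every measure for a firm call. The forecast that the path would run in one stage holds: along the path the bonds change in one stage.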